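`CCC[CH2:4][S:7][S@:1](C(C)(C)C)=[O:5]>>CCC[CH:4]=[S:7].CC(C)(C)[S:1][OH:5]`

`CC(C)(C)[S@:1](=[O:5])[S:7][CH2:4]c1ccco1>>CC(C)(C)[S:1][OH:5].c1coc([CH:4]=[S:7])c1`

Read from left to right, both reactions drawn here are of one class: each is a syn elimination of a thiosulfinate over five centres, giving a thiocarbonyl compound and a sulfenic acid.

The propyl member and the 2-furyl member share one reacting core: the sulfinyl sulfur S1 carries a tert-butyl group and the oxygen O5 and is bonded to a second sulfur, S7, which is bonded in turn to the methylene carbon C4. That carbon carries the hydrogen H4. The same bonds change in each reaction: H4-O5 forms, while H4-C4 and S7-S1 break. C4-S7 rises to a double bond, and S1-O5 drops to a single bond. At the transition state, C4, H4, O5, S1 and S7 form a ring of five atoms. The one group that is changed stands directly on C4, a reacting atom that gives up H4. In the propyl member it is a straight chain of three carbons; in the 2-furyl member it is a five-membered ring of four carbons and one oxygen, attached through the carbon next to that oxygen. One product is the sulfenic acid, the same for both members, in which the tert-butyl group stands on S1, S1 is bonded to O5 and O5 carries the former H4. The other is the thiocarbonyl compound with C4 double-bonded to S7, and C4 keeps the propyl group in the propyl member and the 2-furyl group in the 2-furyl member.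

Each structure is the one optimised in the gas phase, with the solvent model added by a single-point calculation; two barriers that lie 1.0 kcal/mol or less apart count as too close to call; all barriers here are electronic energies from one level, B3LYP-D3(BJ)/def2-SVP; the zero of both barriers is the reactant at its lowest located minimum. In the gas phase the barrier is 17.2 kcal/mol for the propyl member and 14.8 kcal/mol for the 2-furyl member: the two lie 2.4 kcal/mol apart, and the 2-furyl member has the lower barrier. The barriers in a conductor-like polarizable continuum model of toluene are 17.8 kcal/mol for the propyl member and 15.2 kcal/mol for the 2-furyl member; between the two lies a gap of 2.6 kcal/mol, the 2-furyl member being the lower. The propyl member's barrier moves by +0.6 kcal/mol from the gas phase to the conductor-like model of toluene, the 2-furyl member's by +0.4 kcal/mol: the gap (the 2-furyl member's barrier less the propyl member's) goes from -2.4 kcal/mol to -2.6 kcal/mol and so moves by 0.2 kcal/mol. For the 79 pairs counted in this class, which 61 reactions make up, 0.5 kcal/mol is the median size of a barrier's move and 0.2 kcal/mol that of a gap's; eight of ten gaps move by 0.4 kcal/mol or less; among the 40 pairs with a called gap in the gas phase the order is the same in the conductor-like model of toluene for 36, the other way round for none and too close to call for 4; this pair is among those counted. Should a further pair of this class come up, the gap in the conductor-like model of toluene is usually found within 0.4 kcal/mol of the gap in the gas phase; against a gap's 0.2 kcal/mol, a barrier's own median move is 0.5 kcal/mol: twice as much or more; the 0.4 kcal/mol comes from the spread of the gaps' moves and says nothing of the error of the continuum model. Worked on this pair: a move of 0.2 kcal/mol, within the allowance of 0.4 kcal/mol; the order of the two holds, with the 2-furyl member the lower in the gas phase as in the conductor-like model of toluene.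

How often such an estimate holds was counted on some computed cases of the class; for further cases it may hold less often.

Oxidised sulfur needs a larger basis than def2-SVP. The gas-phase barriers are better taken from ωB97M-V/def2-TZVP, which on the same geometries gives 27.8 kcal/mol for the propyl member and 25.5 kcal/mol for the 2-furyl member.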